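The question is which bonds change in `O=[N+]([O-])c1ccc(-[c:2]2[n:7][n:1][n:8](-c3ccccc3)[n:5]2)cc1>>O=[N+]([O-])c1ccc([C:2]#[N+:5][N-:8]c2ccccc2)cc1.[N:7]#[N:1]`, and how high the barrier of this step stands.

Two bonds have to break, C2-N7 and N8-N1, and no bond is made between atoms that were apart in the reactant. Two further bonds, C2-N5 and N1-N7, join the same atoms on both sides of the arrow: each is a ring bond in the reactant and a triple bond as drawn in a product.

The ring shows how this comes about. The reactant holds a five-membered ring of one carbon and four nitrogens: C2 is bonded to N7 and N5, N7 to N1, N1 to N8, and N8 to N5. C2 carries the para-nitrophenyl group, and N8 carries the plain phenyl group. Each bond that breaks ends at one of two neighbouring nitrogens: C2-N7 at N7, N8-N1 at N1. Cutting both divides the ring into two fragments.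

One fragment is the pair N7 and N1, bonded to each other and to nothing else, and it leaves as molecular nitrogen. The other fragment is the open chain of C2, N5 and N8. C2 keeps its aryl group, N8 keeps its phenyl group, and N5 stands between them. In this product C2 is triple-bonded to N5, N5 bears a formal positive charge and N8 a formal negative charge, which makes it a nitrile imine. Both products are neutral overall, as the reactant is.

The nitro group has the same bonds and the same formal charges on both sides of the arrow, and neither six-membered ring has a bond that changes. One molecule gives two, and every atom of the tetrazole ring takes part.

Energies are electronic, at B3LYP-D3(BJ)/def2-SVP; the barrier is counted from the minimum at the reactant end of the path; each number in a solvent rests on single points at the gas-phase geometries and is set against the gas phase; 0.5 kcal/mol or less counts as about the same.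

The calculation finds a barrier of 38.6 kcal/mol in the gas phase.

The conductor-like model raises the barrier by 1.2 kcal/mol in acetonitrile and raises it by 0.8 kcal/mol in toluene.

SMD raises the barrier by 2.3 kcal/mol in acetonitrile and raises it by 1.8 kcal/mol in toluene.

Between the conductor-like model and SMD the barrier differs most for acetonitrile: by 1.1 kcal/mol, SMD's being the higher.

Charges are IAO charges.

The labelled atoms are the ring atoms as drawn, C2, N5, N7, N1 and N8; at them C2-N7 and N8-N1 break, and C2-N5 and N1-N7 are drawn triple in the products.

At the transition state the labelled atoms bear 0.55 e less charge, signs aside, than at the reactant end of the path.

Of every 100 of the 7,221 steps computed alike whose labelled atoms bear over 0.10 e less charge, signs aside, at the transition state, acetonitrile in the conductor-like model lowers the barrier in 31, leaves it about the same in 37 and raises it in 32: this step is one of the 32 with the higher barrier; in SMD acetonitrile raises this step's barrier.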